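`CO[C:6]1=[C:5](OC(C)=O)[C@@H:4]2CC[C@H:8]1[C:1]2=[O:3]`

C4-C1 and C8-C1 are the two bonds that have to break in `CO[C:6]1=[C:5](OC(C)=O)[C@@H:4]2CC[C@H:8]1[C:1]2=[O:3]>>CO[C:6]1=[CH:8]CC[CH:4]=[C:5]1OC(C)=O.[C-:1]#[O+:3]`. As drawn, from left to right, this step is a cheletropic loss of carbon monoxide from a cyclic ketone to a diene. No two atoms that stand apart in the reactant become bonded in the products. The reactant is a bicyclic ketone with seven ring carbons: a six-membered carbocycle that holds one carbon-carbon double bond and is spanned by a one-carbon carbonyl bridge. The bridge carbon C1 is double-bonded to O3 and singly bonded to the two bridgehead carbons, C4 and C8. Each bridgehead carbon bears one hydrogen and one methylene group of a two-carbon chain; C4 is also bonded to C5, and C8 to C6. C5 carries an acetoxy group, C6 carries a methoxy group, and the two are joined by the ring double bond. On the product side, C1 and O3 make up carbon monoxide, drawn with a negative formal charge on C1 and a positive formal charge on O3; C1-O3 rises to a triple bond. The other product is the diene, a six-membered carbocycle. In it, C4-C5 rises to a double bond, C6-C8 rises to a double bond, and C5-C6 drops to a single bond. Only the level of the energy changes: the geometries are those of B3LYP-D3(BJ)/def2-SVP; all energies are electronic energies in the gas phase; a reaction energy is the difference between the separate, relaxed molecules of the two sides. For this step the calculation gives a reaction energy of 8.4 kcal/mol at B3LYP-D3(BJ)/def2-SVP and of 4.3 kcal/mol at ωB97M-V/def2-TZVP; the shift is -4.1 kcal/mol. For this class (454 counted steps), the shift has a median of -4.6 kcal/mol, eight of ten from -6.5 kcal/mol to -3.4 kcal/mol; among those counted, this step lies inside that span. For a further step of this class, take 4.6 kcal/mol off the value at B3LYP-D3(BJ)/def2-SVP, and the result estimates its reaction energy at ωB97M-V/def2-TZVP, usually to within 1.9 kcal/mol, as far as that span reaches from the median; it is the shift's spread that the margin measures: how near either level comes to the true value is another matter. Worked on this step, 8.4 kcal/mol less 4.6 kcal/mol makes 3.8 kcal/mol; the calculation at ωB97M-V/def2-TZVP has 4.3 kcal/mol, a gap of 0.5 kcal/mol, inside the margin.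

How often such an estimate holds was counted on some computed cases of the class; for further cases it may hold less often.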